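Which groups sit on the reacting atoms? The step as drawn is `C[C:8](=[O:5])[N:7](C(F)(F)F)[Si:4](C)(C)C>>C/[C:8]([O:5][Si:4](C)(C)C)=[N:7]\C(F)(F)F`. The step drawn here, read from left to right, is a 1,3-shift of a silyl group from nitrogen to oxygen.

What is the molecule on the left? It is an amide. C8 carries a methyl group, a double bond to O5 and a single bond to N7. N7 has three partners: C8, a trifluoromethyl group and Si4. Si4 bears three methyl groups, and O5 has C8 as its one partner.

What is the molecule on the right? It is a silyl imidate, an isomer of the amide. O5 now links C8 to Si4, and N7 has two partners, C8 and the trifluoromethyl group.

Which bonds are new, and which are gone? Si4-O5 forms, and Si4-N7 breaks. N7-C8 rises to a double bond, and C8-O5 drops to a single bond.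

What joins the two sites of the silyl group? The chain N7, C8, O5 joins them, with the methyl-bearing C8 at its centre. Neither side carries a formal charge.

Electronic energies in the gas phase are used throughout; a reaction energy is the difference between the reactant and the product, each at its lowest located minimum; both levels are run on one set of geometries, from B3LYP-D3(BJ)/def2-SVP.

At B3LYP-D3(BJ)/def2-SVP this step's reaction energy is -1.5 kcal/mol; at ωB97M-V/def2-TZVP it is -4.1 kcal/mol; the shift is -2.6 kcal/mol.

Within the class, over 198 counted steps, shifts run from -2.9 kcal/mol to -1.3 kcal/mol in eight cases of ten, with a median of -1.7 kcal/mol; this step, one of those counted, lies inside that span.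

Given a further step of the class, the reaction energy at ωB97M-V/def2-TZVP is estimated as the one at B3LYP-D3(BJ)/def2-SVP less 1.7 kcal/mol, with a margin of 1.2 kcal/mol (how far the span above reaches from its median); it is the shift's spread that the margin measures: how near either level comes to the true value is another matter.

Worked on this step, -1.5 kcal/mol less 1.7 kcal/mol makes -3.2 kcal/mol; at ωB97M-V/def2-TZVP the calculation gives -4.1 kcal/mol; 0.9 kcal/mol apart, inside the margin.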